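On seeing `[CH2:1]=[O+:7][O-:6].CC(=O)OC[CH:5]=[C:3](C)C>>CC(=O)OC[C@@H:5]1[O:6][O:7][CH2:1][C:3]1(C)C` the forecaster thought the step should run strongly downhill, and it reasoned that the barrier should be small. It argued that only the two pi bonds should be lost. As drawn, from left to right, this step is a 1,3-dipolar cycloaddition of a carbonyl oxide to an alkene.

Read from the drawing alone, the step joins two molecules into one ring. Partner A is `[CH2:1]=[O+:7][O-:6]`, which bears C1, O6 and O7, and partner B is `CC(=O)OC[CH:5]=[C:3](C)C`, which bears C3 and C5. C1 forms a new bond to C3, and O6 forms a new bond to C5. C3 carries two methyl groups, and C5 carries the acetoxymethyl group. The product as drawn holds a five-membered ring with two neighbouring oxygens. Two questions arise from the drawing: how high the climb to that ring is, and how the new bonds stand at the saddle point.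

The forecaster reasoned that the carbonyl oxide should be highly reactive. It assumed that the alkene should be electron-rich, and it concluded that the climb from the complex should amount to only a few small steps of energy at most. The forecaster mistook O6 for the electron-poor end of the dipole, which in a carbonyl oxide is the carbon, C1. It argued that the two methyl groups on C3 should push electron density toward C5. It thought the acetoxymethyl group should make C5 a little more accepting. Both effects were expected to bring O6 to C5 ahead of C1 to C3. The forecaster also expected the two methyl groups to keep C1 away from C3 for longer. O6-C5 should therefore be the shorter forming bond, and C1-C3 should be the longer one. The forecaster pictured an early transition state with long forming bonds and a ring still open.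

Now to the calculation. What follows is electronic energy at ωB97M-V/def2-TZVP on geometries from B3LYP-D3(BJ)/def2-SVP in the gas phase wherever nothing else is named, with each barrier counted from the complex of the two partners. The first question is the height of the climb from the complex to the saddle point. For that climb the calculation gives a barrier in electronic energy above the complex of the two partners at ωB97M-V/def2-TZVP//B3LYP-D3(BJ)/def2-SVP in the gas phase that comes to 2.7 kcal/mol. The blind forecast of 4.5 kcal/mol for the barrier in electronic energy above the complex of the two partners at ωB97M-V/def2-TZVP//B3LYP-D3(BJ)/def2-SVP in the gas phase lies 1.8 kcal/mol over the calculated value and counts as a hit. The path as a whole carries a reaction energy in electronic energy between the minima at the two ends of the path at ωB97M-V/def2-TZVP//B3LYP-D3(BJ)/def2-SVP in the gas phase that comes to -63.9 kcal/mol.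

The next matter is the frontier orbitals. Partner A has the HOMO of partner A at -6.7 eV at B3LYP-D3(BJ)/def2-SVP and the LUMO of partner A at -2.6 eV at B3LYP-D3(BJ)/def2-SVP. Partner B has the HOMO of partner B at -6.7 eV at B3LYP-D3(BJ)/def2-SVP and the LUMO of partner B at 0.0 eV at B3LYP-D3(BJ)/def2-SVP. The gap from the HOMO of partner B to the LUMO of partner A at B3LYP-D3(BJ)/def2-SVP, 4.2 eV, is smaller than the gap from the HOMO of partner A to the LUMO of partner B at B3LYP-D3(BJ)/def2-SVP, 6.7 eV. By bond order is meant the Wiberg bond order in the IAO basis, by charge the IAO charge, at B3LYP-D3(BJ)/def2-SVP. Charge has moved as well: partner B has given up 0.08 e of charge at the transition state, and partner A has taken up 0.08 e of charge at the transition state.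

What does it cost to bring each partner into its saddle-point shape? The electronic distortion energy of partner A at B3LYP-D3(BJ)/def2-SVP in the gas phase, 3.8 kcal/mol, and that of partner B, 4.1 kcal/mol, are about the same. Beside these two costs stands an electronic interaction energy of -13.3 kcal/mol between the two distorted partners at the transition state at B3LYP-D3(BJ)/def2-SVP in the gas phase.

The geometry comes next, one forming bond at a time. The optimised structure has C1-C3 measuring 2.42 Å at the transition state. The forecast of 2.50 Å for C1-C3 is 0.08 Å longer than the calculated value and counts as a hit. For the other forming bond the structure shows O6-C5 measuring 2.47 Å. The forecast of 2.05 Å for O6-C5 is 0.42 Å shorter than the calculated value. The product end of the path has C1-C3 measuring 1.54 Å at the product end of the path and O6-C5 measuring 1.44 Å.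

The discussion now passes from distances to bonding. The forming bonds carry a bond order of 0.20 for C1-C3 at the transition state and a bond order of 0.16 for O6-C5. Within the two partners the same structure has a bond order of 1.43 for C1-O7 and a bond order of 1.64 for C3-C5. Expressed as progress, C1-C3 has made 17% of its change in bond order, and O6-C5 has made 13% of its change in bond order. The two forming bonds have made 15% of their change in bond order on average. At the transition state, C1-C3 and O6-C5 are about equally far along, with a synchronicity of 0.89 at the transition state. The saddle point has a single imaginary frequency of 189i cm-1. In that mode, C1-C3 makes up 65% of the stretching of the two forming bonds in the imaginary mode, and O6-C5 makes up 35% of the stretching of the two forming bonds in the imaginary mode. As to the look of the saddle point, the blind forecast that the transition state would be early holds: the saddle point is early.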